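`CCC[C:6]#[N+:8][S-:1].CCS[CH:9]=[CH2:2]`

C6 carries a propyl group and no other substituent, and a triple bond joins it to N8, which bears a formal positive charge; S1, attached to N8 and bearing a formal negative charge, ends this three-atom unit of a nitrile sulfide. In the partner, ethyl vinyl sulfide, C9 carries the ethylsulfanyl group and one hydrogen, and C2 is the unsubstituted methylene end of the double bond C9-C2. The reaction as drawn is `CCC[C:6]#[N+:8][S-:1].CCS[CH:9]=[CH2:2]>>CCC[C:6]1=[N:8][S:1][CH2:2][C@@H:9]1SCC`.

Each end of the three-atom unit acquires a new neighbour. C6-C9 forms, so the carbon bearing the propyl group becomes bonded to the carbon bearing the ethylsulfanyl group. S1-C2 forms in the same step, so the sulfur end is joined to the methylene end. No bond breaks outright in the drawing: C9-C2 drops to a single bond, and C6-N8 drops to a double bond. No hydrogen moves: C2 keeps two and C9 keeps one. Both formal charges are gone in the product, where N8 has a double bond to C6 and S1 has two single bonds, to N8 and C2. The product is a five-membered ring of three carbons, one nitrogen and one sulfur, read in the order C6, N8, S1, C2, C9. The propyl group stays on C6 and the ethylsulfanyl group stays on C9, so the two substituents stand on neighbouring ring carbons. C9 now bears four different groups and is drawn with one defined configuration. The sulfur of the ethylsulfanyl group lies outside the ring, and no bond at it changes. What remains to ask is how high the barrier to this ring closure stands.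

Energies are electronic, at B3LYP-D3(BJ)/def2-SVP; the barrier is counted from the complex of the two partners; each number in a solvent rests on single points at the gas-phase geometries and is set against the gas phase; 0.5 kcal/mol or less counts as about the same. The calculation finds a barrier of 12.9 kcal/mol in the gas phase. Acetonitrile raises the barrier by 2.2 kcal/mol in the conductor-like model and raises it by 2.2 kcal/mol in SMD. Toluene raises the barrier by 1.2 kcal/mol in the conductor-like model and raises it by 1.3 kcal/mol in SMD. In the conductor-like model the barrier comes out 1.0 kcal/mol higher in acetonitrile than in toluene. S1 and N8 stay bonded to each other on both sides of the arrow. The charges are IAO charges. The labelled atoms are, as drawn, C6, N8 and S1 of the nitrile sulfide and C9 and C2 of the vinyl sulfide: C6-C9 and S1-C2 form, C9-C2 drops to a single bond, and C6-N8 drops to a double bond. At the transition state the labelled atoms bear about as much charge, signs aside, as at the reactant end of the path. Of every 100 steps computed alike whose labelled atoms bear about as much charge, signs aside, at the transition state, acetonitrile in the conductor-like model lowers the barrier in 47, leaves it about the same in 35 and raises it in 18: this step is one of the 18 with the higher barrier; in SMD acetonitrile raises this step's barrier.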